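Read the groups first, as on any scheme. The alcohol partner is `C[CH2:4][OH:9]`. Its reacting carbon, C4, carries a methyl group, the oxygen O9 and two hydrogens, one of them named H4, and O9 carries H9. The carbonyl partner is `[O:1]=[C:3](c1cccc(C(F)(F)F)c1)C(F)F`. Its carbonyl carbon, C3, is double-bonded to O1 and has two carbon neighbours: a difluoromethyl group on one side and a benzene ring on the other. That ring bears a trifluoromethyl group in the meta position relative to C3. That makes five fluorines in all, none of them on C3 itself.

Written with labels, the reaction is `C[CH2:4][OH:9].FC(F)[C:3](c1cccc(C(F)(F)F)c1)=[O:1]>>C[CH:4]=[O:9].FC(F)[C@H:3](c1cccc(C(F)(F)F)c1)[OH:1]`. The step drawn here, read from left to right, is an uncatalysed transfer of two hydrogens from an alcohol to a carbonyl group.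

Follow the atoms across the arrow. H4 leaves C4 and lands on C3. H9 leaves O9 and lands on O1. So two bonds form, H4-C3 and H9-O1, and two break, H4-C4 and O9-H9. C4-O9 rises to a double bond, which gives the aldehyde `CC=O`. C3-O1 drops to a single bond, which gives the alcohol `[OH:1][C@@H:3](c1cccc(C(F)(F)F)c1)C(F)F`, with a new stereocentre at C3. The drawing leaves two things open: where the transition state lies, and how the bonds change relative to one another.

The setting, unless another is named: electronic energy, B3LYP-D3(BJ)/def2-SVP, the gas phase, with a barrier measured from the complex of the two partners. By bond order is meant the Wiberg bond order in the IAO basis.

Now walk the path from the reactant end, watching H4 between C4 and C3 and H9 between O9 and O1. In the calculation, the point at 2% of the stretch of the path in which the bonds change has an electronic energy at B3LYP-D3(BJ)/def2-SVP in the gas phase of 11.3 kcal/mol above the complex of the two partners, with 1.93 Å for H4-C3 (bond order 0.05), 1.67 Å for H9-O1 (0.10), 1.11 Å for H4-C4 (0.88), 0.98 Å for O9-H9 (0.78).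

Where does the transition state lie? The transition state is reached at 47% of the stretch of the path in which the bonds change. How high is it? The calculation gives a barrier that comes to 28.8 kcal/mol in electronic energy above the complex of the two partners at B3LYP-D3(BJ)/def2-SVP in the gas phase. Beside it stands a barrier that comes to 33.0 kcal/mol in electronic energy above the complex of the two partners at ωB97M-V/def2-TZVP//B3LYP-D3(BJ)/def2-SVP in the gas phase.

How do the four bonds stand there? At the transition state the four forming and breaking bonds stand, on average, at 50% of their change in bond order; under 40% counts as early and over 60% as late, so it is central; the per cent of the stretch measures something else, the place on the way. Do H4-C4 and O9-H9 change together or one after the other? Along the path H4-C4 and O9-H9 change together. The path has a single stage. And how do the two bonds at each hydrogen compare at the transition state? H4-C4 and H4-C3 are about equally far along at the transition state, and H9-O1 and O9-H9 are about equally far along at the transition state.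

Now look again at H4 and H9, each with its two bonds. Next on the path, the point at 95% of the stretch of the path in which the bonds change has an electronic energy at B3LYP-D3(BJ)/def2-SVP in the gas phase of 11.6 kcal/mol above the complex of the two partners, with 1.10 Å for H4-C3 (bond order 0.85), 0.98 Å for H9-O1 (0.76), 1.81 Å for H4-C4 (0.07), 1.67 Å for O9-H9 (0.10). At 95% of that stretch the path is not yet at its end: the energy there lies 15.4 kcal/mol above the minimum at the product end of the path. The step has a reaction energy of -3.8 kcal/mol in electronic energy between the minima at the two ends of the path at B3LYP-D3(BJ)/def2-SVP in the gas phase.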